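The forecaster's first thought, as I retell it to myself: a single water molecule would have to do everything at once. The forecaster reasoned that nothing in the starting amide comes prepared for such a move. It reasoned that the nitrogen lone pair steadies the carbonyl group, and that this should make the carbonyl carbon resist attack by a carbon. The forecaster thought the bond from the alpha carbon to the vinyl carbon an ordinary single bond. It thought of water as a poor nucleophile and a weak acid. The barrier should therefore stand above those of ordinary sigmatropic shifts, the forecaster concluded. On the proton, the forecaster argued that the carbonyl oxygen would turn basic as its carbon is attacked. The new bond to the proton was expected to be shorter than the old one, with both expected to be stretched beyond a normal hydroxyl bond. The carbon migration was expected to be the hardest event and to stand midway. The forecaster concluded that the transition state should be central.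

Now I go through it myself, from the drawing. I fix the names: partner A is `C=[CH:7][CH:8](C)[C:3](N)=[O:4]`, which bears C3, O4, C7 and C8, and partner B is `[OH2:5]`, which bears H5 and O5. The whole change is `C=[CH:7][CH:8](C)[C:3](N)=[O:4].[OH2:5]>>C=[CH:7][C:3](N)([OH:4])[CH:8](C)[OH:5]`. I list what the drawing demands. C3-C7 forms. C8-O5 forms. O4-H5 forms. C8-C7 breaks. O5-H5 breaks. The vinyl carbon leaves the alpha carbon and lands on the carbonyl carbon. Water's oxygen takes the vacated place, and its proton goes to the carbonyl oxygen. At the transition state the reacting atoms form a ring of six.

I begin with the carbon skeleton. The optimised saddle point has C3-C7 measuring 1.62 Å at the transition state and C8-C7 measuring 2.09 Å. Water's oxygen comes next, with C8-O5 measuring 2.28 Å.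

Now the proton. On the receiving side the structure shows O4-H5 measuring 1.54 Å. For this contact, the forecast of 1.15 Å for O4-H5 came out 0.39 Å too short. On the giving side I find O5-H5 measuring 1.04 Å, against O5-H5 measuring 0.98 Å at the reactant end of the path. The blind forecast of 1.30 Å for O5-H5 at the transition state came out 0.26 Å too long.

How far has each bond come? I need a convention: bond orders are Wiberg bond orders in the IAO basis and charges are IAO charges, at B3LYP-D3(BJ)/def2-SVP. For the migrating carbon, C3-C7 has covered 75% of the way to its product bond order at the transition state, and C8-C7 has covered 73% of the way to its product bond order. The carbon migration is thus further along than the midway point the forecaster expected. For water's oxygen, C8-O5 has covered 21% of the way to its product bond order. For the proton, O4-H5 has covered 16% of the way to its product bond order, and O5-H5 has covered 16% of the way to its product bond order. Over the whole set, the several forming and breaking bonds have made 40% of their change in bond order on average. As to where the saddle point lies on the path, the blind forecast that the transition state would be central holds: the transition state is central.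

The sequence is the next thing to settle. Along the path C3-C7 and C8-C7 change together. Along the path C8-C7 changes before O5-H5. The path has a single stage.

Where does the cost sit? Energies need their own convention: barriers are counted from the complex of the two partners; unless something else is named they are given in electronic energy, in the gas phase, at M06-2X/def2-TZVP//B3LYP-D3(BJ)/def2-SVP. I look at what each molecule pays to reach its shape at the saddle point: the electronic distortion energy of partner A at B3LYP-D3(BJ)/def2-SVP in the gas phase, 95.0 kcal/mol, is larger than that of partner B, 2.5 kcal/mol. Between the two bent molecules the structure carries an electronic interaction energy of -26.8 kcal/mol between the two distorted partners at the transition state at B3LYP-D3(BJ)/def2-SVP in the gas phase.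

Only the height above the complex is left. In the calculation, keeping the structures of the saddle point and of the minima on both sides as B3LYP-D3(BJ)/def2-SVP gave them, the barrier in electronic energy above the complex of the two partners in the gas phase is 83.8 kcal/mol at B3LYP-D3(BJ)/def2-SVP, 85.0 kcal/mol at ωB97M-V/def2-TZVP and 85.8 kcal/mol at M06-2X/def2-TZVP. On that height, the blind forecast of 58.0 kcal/mol for the barrier in electronic energy above the complex of the two partners at M06-2X/def2-TZVP//B3LYP-D3(BJ)/def2-SVP in the gas phase came out 27.8 kcal/mol too low.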